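Notes to self on this step, starting from the drawing: `CO[c:7]1o[cH:9][cH:6][cH:2]1.c1coc(C[CH:8]=[O:1])n1>>CO[C@:7]12O[C@H:9]([CH:6]=[CH:2]1)[O:1][C@@H:8]2Cc1ncco1`

C7 carries the methoxy group and sits next to the furan ring oxygen. C9, on the other side of that oxygen, carries only a hydrogen. C8 is an aldehyde carbon, double-bonded to O1, and it bears a methylene group attached to the oxazole ring. Two new bonds form: C7-C8 and C9-O1. C8-O1 drops to a single bond and C2-C6 rises to a double bond. The furan oxygen ends up bridging C7 and C9. The transition state is endo, and its reacting atoms form a ring of six atoms.

The step drawn here, read from left to right, is a hetero-Diels-Alder reaction of a diene with a heterodienophile.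

The forecaster reasoned that the aldehyde had no activating group. The forecaster also reasoned that the furan would have to give up its ring stabilisation. Both were expected to push the barrier up. For the balance of the step, the forecaster reasoned that trading pi bonds for two new single bonds would favour the adduct. The two oxygens on C7 should add some stabilisation. The price of the bridged skeleton and the lost furan stabilisation should work against this. The forecaster expected the adduct to lie below the separated molecules.

Convention for everything below: what follows is electronic energy at ωB97M-V/def2-TZVP on geometries from B3LYP-D3(BJ)/def2-SVP in the gas phase, with each barrier counted from the separated molecules, wherever nothing else is named.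

The calculation puts the saddle point at a 21.1 kcal/mol barrier in electronic energy above the separated molecules at ωB97M-V/def2-TZVP//B3LYP-D3(BJ)/def2-SVP in the gas phase. On the height of this climb, the blind forecast of 26.0 kcal/mol for the barrier in electronic energy above the separated molecules at ωB97M-V/def2-TZVP//B3LYP-D3(BJ)/def2-SVP in the gas phase lies 4.9 kcal/mol over the calculated value.

Now the other kinds of energy. Zero-point energy is the vibrational energy that a molecule keeps even at the bottom of its potential well. Including it brings a 22.9 kcal/mol barrier in electronic energy with zero-point energy above the separated molecules at ωB97M-V/def2-TZVP//B3LYP-D3(BJ)/def2-SVP in the gas phase. Then comes a 22.0 kcal/mol barrier in enthalpy above the separated molecules at ωB97M-V/def2-TZVP//B3LYP-D3(BJ)/def2-SVP in the gas phase. The move to thermal free energy shows a 37.2 kcal/mol barrier in free energy (harmonic, 1 atm) above the separated molecules at ωB97M-V/def2-TZVP//B3LYP-D3(BJ)/def2-SVP in the gas phase. The other treatment of low modes gives a 37.5 kcal/mol barrier in free energy (low modes after Grimme, 1 atm) above the separated molecules at ωB97M-V/def2-TZVP//B3LYP-D3(BJ)/def2-SVP in the gas phase. Changing the standard state, I note a 35.3 kcal/mol barrier in free energy (harmonic, 1 M) above the separated molecules at ωB97M-V/def2-TZVP//B3LYP-D3(BJ)/def2-SVP in the gas phase and a 35.6 kcal/mol barrier in free energy (low modes after Grimme, 1 M) above the separated molecules at ωB97M-V/def2-TZVP//B3LYP-D3(BJ)/def2-SVP in the gas phase.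

So far every count starts from the separated molecules. The other starting point is the complex of the two partners. From there the saddle point stands at a 25.7 kcal/mol barrier in electronic energy above the complex of the two partners at ωB97M-V/def2-TZVP//B3LYP-D3(BJ)/def2-SVP in the gas phase. Next to it stand a 26.9 kcal/mol barrier in electronic energy with zero-point energy above the complex of the two partners at ωB97M-V/def2-TZVP//B3LYP-D3(BJ)/def2-SVP in the gas phase and a 25.3 kcal/mol barrier in enthalpy above the complex of the two partners at ωB97M-V/def2-TZVP//B3LYP-D3(BJ)/def2-SVP in the gas phase. For thermal free energy I keep a 30.1 kcal/mol barrier in free energy (harmonic, 1 atm) above the complex of the two partners at ωB97M-V/def2-TZVP//B3LYP-D3(BJ)/def2-SVP in the gas phase and a 28.9 kcal/mol barrier in free energy (low modes after Grimme, 1 atm) above the complex of the two partners at ωB97M-V/def2-TZVP//B3LYP-D3(BJ)/def2-SVP in the gas phase. The other standard state has a 30.1 kcal/mol barrier in free energy (harmonic, 1 M) above the complex of the two partners at ωB97M-V/def2-TZVP//B3LYP-D3(BJ)/def2-SVP in the gas phase and a 28.9 kcal/mol barrier in free energy (low modes after Grimme, 1 M) above the complex of the two partners at ωB97M-V/def2-TZVP//B3LYP-D3(BJ)/def2-SVP in the gas phase.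

The geometry level has its own gap between these two zeros. Counted from the complex of the two partners the barrier in electronic energy at B3LYP-D3(BJ)/def2-SVP in the gas phase is 7.3 kcal/mol higher than counted from the separated molecules. The depth of the complex is no sharp number here: in a double-zeta basis close partners borrow each other's basis functions, and that lowers both the complex and the transition state by a few kcal/mol against the separated molecules.

Now the far end of the step. The geometry level has a reaction energy that comes to 8.2 kcal/mol in electronic energy between the minima at the two ends of the path at B3LYP-D3(BJ)/def2-SVP in the gas phase. The path shows a reaction energy that comes to 1.5 kcal/mol in electronic energy between the minima at the two ends of the path at ωB97M-V/def2-TZVP//B3LYP-D3(BJ)/def2-SVP in the gas phase. The two sides show a reaction energy that comes to -3.3 kcal/mol in electronic energy between the separate, relaxed molecules of the two sides at ωB97M-V/def2-TZVP//B3LYP-D3(BJ)/def2-SVP in the gas phase. The blind forecast of -8.0 kcal/mol for the reaction energy in electronic energy between the separate, relaxed molecules of the two sides at ωB97M-V/def2-TZVP//B3LYP-D3(BJ)/def2-SVP in the gas phase lies 4.7 kcal/mol under the calculated value.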